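In `CC[C@H:3]([CH2:8]C=O)[O:2][C:4](SC)=[S:1]>>CC/[CH:3]=[CH:8]\C=O.CS[C:4](=[O:2])[SH:1]`, H8-S1 has to form, while H8-C8 and C3-O2 have to break. In the drawn structures, C8-C3 rises to a double bond, O2-C4 rises to a double bond, and C4-S1 drops to a single bond. Sulfur S1 ends up carrying the former H8, and O2 stays on C4 as the oxygen of a new carbonyl group. The other product keeps its aldehyde group on C8.

As drawn, from left to right, this step is a Chugaev elimination.

Where was the structure of this step located? The saddle point and the minima on both sides were optimised at B3LYP-D3(BJ)/def2-SVP in gas phase. Every other level named here is a single point on those geometries.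

What arrangement do the reacting atoms take at the saddle point? The optimised structure has them in a ring of six atoms, and it is s-cis: the non-reacting carbonyl group on C8 has its oxygen on the same side of its bond to C8 as the forming double bond C8-C3.

Two questions are open: how high is the barrier, and how far does the number differ from level to level? The setting, unless another is named: electronic energy, B3LYP-D3(BJ)/def2-SVP, the gas phase, with a barrier measured from the reactant at its lowest located minimum. For this saddle point the calculation finds a 33.5 kcal/mol barrier at B3LYP-D3(BJ)/def2-SVP in the gas phase, in electronic energy, above the reactant at its lowest located minimum. Between the two sides of the reaction it finds a 14.3 kcal/mol reaction energy at B3LYP-D3(BJ)/def2-SVP in the gas phase, in electronic energy, between the separate, relaxed molecules of the two sides.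

What does B3LYP/6-31G(d) give on these geometries? The answer is a 36.1 kcal/mol barrier at B3LYP/6-31G(d)//B3LYP-D3(BJ)/def2-SVP in the gas phase, in electronic energy, above the reactant at its lowest located minimum. The two sides stand apart by a 9.9 kcal/mol reaction energy at B3LYP/6-31G(d)//B3LYP-D3(BJ)/def2-SVP in the gas phase, in electronic energy, between the separate, relaxed molecules of the two sides. Going from B3LYP-D3(BJ)/def2-SVP to B3LYP/6-31G(d)//B3LYP-D3(BJ)/def2-SVP, in electronic energy in the gas phase, raises the barrier, counted from the reactant at its lowest located minimum, by 2.6 kcal/mol.

Now another functional, first with the small basis set of the geometry's own level. The calculation arrives at a 36.1 kcal/mol barrier at PBE0-D3(BJ)/def2-SVP//B3LYP-D3(BJ)/def2-SVP in the gas phase, in electronic energy, above the reactant at its lowest located minimum. For the two sides it has an 18.7 kcal/mol reaction energy at PBE0-D3(BJ)/def2-SVP//B3LYP-D3(BJ)/def2-SVP in the gas phase, in electronic energy, between the separate, relaxed molecules of the two sides. Going from B3LYP-D3(BJ)/def2-SVP to PBE0-D3(BJ)/def2-SVP//B3LYP-D3(BJ)/def2-SVP, in electronic energy in the gas phase, raises the barrier, counted from the reactant at its lowest located minimum, by 2.6 kcal/mol.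

What happens when that functional is paired with the other basis set, as in PBE0-D3(BJ)/def2-TZVP? On the same geometries the result is a 34.7 kcal/mol barrier at PBE0-D3(BJ)/def2-TZVP//B3LYP-D3(BJ)/def2-SVP in the gas phase, in electronic energy, above the reactant at its lowest located minimum. Its figure for the two sides is a 13.9 kcal/mol reaction energy at PBE0-D3(BJ)/def2-TZVP//B3LYP-D3(BJ)/def2-SVP in the gas phase, in electronic energy, between the separate, relaxed molecules of the two sides. Going from B3LYP-D3(BJ)/def2-SVP to PBE0-D3(BJ)/def2-TZVP//B3LYP-D3(BJ)/def2-SVP, in electronic energy in the gas phase, raises the barrier, counted from the reactant at its lowest located minimum, by 1.2 kcal/mol.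

Two levels remain, and the next is ωB97X-D/def2-TZVP. On the same geometries it returns a 38.7 kcal/mol barrier at ωB97X-D/def2-TZVP//B3LYP-D3(BJ)/def2-SVP in the gas phase, in electronic energy, above the reactant at its lowest located minimum. The two sides are separated by an 11.2 kcal/mol reaction energy at ωB97X-D/def2-TZVP//B3LYP-D3(BJ)/def2-SVP in the gas phase, in electronic energy, between the separate, relaxed molecules of the two sides. Going from B3LYP-D3(BJ)/def2-SVP to ωB97X-D/def2-TZVP//B3LYP-D3(BJ)/def2-SVP, in electronic energy in the gas phase, raises the barrier, counted from the reactant at its lowest located minimum, by 5.2 kcal/mol.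

And ωB97M-V/def2-TZVP? On the same geometries the calculation reaches a 40.1 kcal/mol barrier at ωB97M-V/def2-TZVP//B3LYP-D3(BJ)/def2-SVP in the gas phase, in electronic energy, above the reactant at its lowest located minimum. For the two sides there is a 13.3 kcal/mol reaction energy at ωB97M-V/def2-TZVP//B3LYP-D3(BJ)/def2-SVP in the gas phase, in electronic energy, between the separate, relaxed molecules of the two sides. Going from B3LYP-D3(BJ)/def2-SVP to ωB97M-V/def2-TZVP//B3LYP-D3(BJ)/def2-SVP, in electronic energy in the gas phase, raises the barrier, counted from the reactant at its lowest located minimum, by 6.6 kcal/mol.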